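Two bonds have to be made in `C=C[N:9]=[N+:8]=[N-:4].C[C:5]#[C:1]C1CCC1>>C=C[n:9]1[n:8][n:4][c:1](C2CCC2)[c:5]1C`: N9-C5 and N4-C1. None is drawn as broken. C5-C1, drawn triple on the left, is drawn as a ring bond on the right. N9, the azide nitrogen that carries the vinyl group, bonds to C5, the alkyne carbon with the methyl group. N4, at the other end of the azide, bonds to C1, the alkyne carbon with the cyclobutyl ring. The atoms N9, N8, N4, C1 and C5 then make up the five-membered ring of the product `C=Cn1nnc(C2CCC2)c1C`.

As drawn, from left to right, this step is a 1,3-dipolar cycloaddition of an azide to an alkyne.

The saddle point and the minima on both sides were optimised at B3LYP-D3(BJ)/def2-SVP. B3LYP/6-31G(d) and ωB97X-D/def2-SVP enter as single points on those optimised structures. How high is the barrier to making N9-C5 and N4-C1? What does each level give for it, and for the reaction energy? By how much does each barrier differ from that of the level at which the geometry was found?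

As a convention for all that comes, the level is B3LYP-D3(BJ)/def2-SVP in the gas phase, the energies are given in electronic energy and a barrier is counted from the separated molecules, unless something else is named. For the step as drawn, the calculation gives a 14.7 kcal/mol barrier in electronic energy above the separated molecules at B3LYP-D3(BJ)/def2-SVP in the gas phase. The single point on the same saddle point and minima yields a 19.9 kcal/mol barrier in electronic energy above the separated molecules at B3LYP/6-31G(d)//B3LYP-D3(BJ)/def2-SVP in the gas phase. The remaining single point comes to a 19.3 kcal/mol barrier in electronic energy above the separated molecules at ωB97X-D/def2-SVP//B3LYP-D3(BJ)/def2-SVP in the gas phase.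

Now the reaction energies, from `C=CN=[N+]=[N-]` and `CC#CC1CCC1` to the product. The calculation puts the step at a -70.8 kcal/mol reaction energy in electronic energy between the separate, relaxed molecules of the two sides at B3LYP-D3(BJ)/def2-SVP in the gas phase. The first of the single points returns a -65.2 kcal/mol reaction energy in electronic energy between the separate, relaxed molecules of the two sides at B3LYP/6-31G(d)//B3LYP-D3(BJ)/def2-SVP in the gas phase. The second stands at a -77.6 kcal/mol reaction energy in electronic energy between the separate, relaxed molecules of the two sides at ωB97X-D/def2-SVP//B3LYP-D3(BJ)/def2-SVP in the gas phase.

What remains is how each barrier stands against that of the geometry's own level, taken in the same order. With B3LYP-D3(BJ)/def2-SVP as the reference, B3LYP/6-31G(d)//B3LYP-D3(BJ)/def2-SVP gives a barrier, counted from the separated molecules, that is 5.2 kcal/mol higher, in electronic energy in the gas phase. For the other single point, with B3LYP-D3(BJ)/def2-SVP as the reference, ωB97X-D/def2-SVP//B3LYP-D3(BJ)/def2-SVP gives a barrier, counted from the separated molecules, that is 4.6 kcal/mol higher, in electronic energy in the gas phase. Outside that comparison, ωB97M-V/def2-TZVP, which benchmarks usually find more accurate, gives this step a barrier of 21.0 kcal/mol and a reaction energy of -71.4 kcal/mol on the same geometries.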